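Start with what you can read off the drawing, `CC(C)(C)[C@@H:5]([CH:1]=[CH2:4])[O:2][C:3](C(Cl)(Cl)Cl)=[NH:9]>>CC(C)(C)/[CH:5]=[CH:1]/[CH2:4][NH:9][C:3](C(Cl)(Cl)Cl)=[O:2]`, and look at which groups sit on or next to the reacting atoms. What does C5 carry? It carries a tert-butyl group, one hydrogen, the oxygen O2 and the vinyl carbon C1. Those are four different groups, and C5 is drawn as a stereocentre. C1 is the inner carbon of the vinyl group, and C4 is its terminal methylene end. Go from C5 through O2 and you reach C3, which bears a trichloromethyl group and a double bond to N9, and N9 carries one hydrogen. Now lay the six atoms out as a chain: N9, C3, O2, C5, C1, C4. You see a double bond at each end of it, and the two end atoms, N9 and C4, are the ones that meet.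

What does the product look like? N9 is bonded to C4, C3 carries a double bond to O2, and N9 still bears its hydrogen, so the imidate has become an amide. At the other end of the chain, C5 and C1 are joined by a double bond drawn trans, with the tert-butyl group on C5 and the methylene C4 on C1. C5 is a stereocentre no longer.

How many bonds are made and broken? One bond forms, N9-C4, and one breaks, O2-C5. Four further bonds change their order: C3-O2 rises to a double bond and C5-C1 rises to a double bond, while N9-C3 drops to a single bond and C1-C4 drops to a single bond. All six changes belong to the same step, and at its transition state the reacting atoms form a ring of six atoms, a chair. The tert-butyl and trichloromethyl groups stay where they are drawn, on C5 and C3, from one end of the step to the other.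

What does it cost to reach that chair? Energies are electronic, at B3LYP-D3(BJ)/def2-SVP; the barrier is counted from the minimum at the reactant end of the path; each number in a solvent rests on single points at the gas-phase geometries and is set against the gas phase; 0.5 kcal/mol or less counts as about the same. For this transition state the calculation finds a barrier of 27.7 kcal/mol in the gas phase. In acetonitrile the conductor-like model lowers the barrier by 2.3 kcal/mol and SMD lowers it by 2.3 kcal/mol. In toluene the conductor-like model lowers the barrier by 1.2 kcal/mol and SMD lowers it by 1.1 kcal/mol. Of the two solvents in the conductor-like model, acetonitrile gives the lower barrier, by 1.1 kcal/mol. By charge is meant the IAO charge. The labelled atoms are N9, C3, O2, C5, C1 and C4 of the chain as drawn: N9-C4 forms, O2-C5 breaks, C3-O2 and C5-C1 rise to double bonds, and N9-C3 and C1-C4 drop to single bonds. At the transition state the labelled atoms bear about as much charge, signs aside, as at the reactant end of the path. Take 100 steps computed alike whose labelled atoms bear about as much charge, signs aside, at the transition state: acetonitrile in the conductor-like model lowers the barrier in 51 of them, leaves it about the same in 33 and raises it in 16; this step is among the 51 with the lower barrier; in SMD acetonitrile lowers this step's barrier.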